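Student: Which bonds change in this selenium compound, and how high is its barrier?

Tutor: Read the groups off the drawing first: `C[Se@:7](=[O:8])[C:1]1(C2OCCO2)CCC[CH2:6]1>>C[Se:7][OH:8].C1C[C:1](C2OCCO2)=[CH:6]C1`. The reactant `C[Se@:7](=[O:8])[C:1]1(C2OCCO2)CCC[CH2:6]1` is built on a five-membered carbon ring. Its C1 carries no hydrogen: it bears Se7 and a second five-membered ring, one with two oxygen atoms, joined through the carbon that stands between those oxygens. Se7 bears a methyl group and a double bond to O8. Next to C1 in the carbon ring stands C6, a methylene carbon, and H6 is one of its two hydrogens.

As drawn, from left to right, this step is a selenoxide syn elimination.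

The step has one reactant and two products. At the selenium end, C1-Se7 breaks, Se7-O8 drops to a single bond and the new bond H6-O8 forms. In the carbon ring, H6-C6 breaks and C6-C1 rises to a double bond. In `C[Se:7][OH:8]`, Se7 bears the methyl group and O8, and O8 bears the former H6. In `[CH:6]1=[C:1](C2OCCO2)CCC1`, C1 bears the oxygen ring and C6 bears one hydrogen.

The class here is one where one molecule passes through the saddle point; the barriers stand above the reactant at its lowest located minimum, and B3LYP-D3(BJ)/def2-SVP, gas phase, supplied energies, geometries and harmonic frequencies. At absolute zero the vibrations still hold energy, the zero-point energy; its change up to the saddle point corrects the electronic barrier. On this step a correction of -3.7 kcal/mol links the electronic barrier, 16.4 kcal/mol, to the barrier with zero-point energy, 12.7 kcal/mol. Four in five corrections among 158 counted steps of this class fall between -3.9 kcal/mol and -3.1 kcal/mol; the median is -3.6 kcal/mol; the step told here lies inside that range. Expect a further step's barrier with zero-point energy to be its electronic barrier less 3.6 kcal/mol, with a margin of 0.5 kcal/mol, as in at least four of five counted steps of the class. Here: 16.4 kcal/mol less 3.6 kcal/mol leaves 12.8 kcal/mol, against 12.7 kcal/mol computed: 0.1 kcal/mol apart, inside the margin. B3LYP-D3(BJ)/def2-SVP puts this step's electronic barrier too low: on the same geometries ωB97M-V/def2-TZVP gives 23.5 kcal/mol.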